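Okay, the step to study: `[Ni:4](<-[P:2](C)(C)C)([Cl:5])[C@H:6]([CH2:3]c1cc(cc(Nc2scc(n2)-c2ccc(cc2)C)c1OC)OC)C(OC)=O>>[NiH:4]<-1(<-[P:2](C)(C)C)(<-[CH:3](c2cc(cc(Nc3nc(cs3)-c3ccc(C)cc3)c2OC)OC)=[CH:6]1C(OC)=O)[Cl:5]`. As drawn, Ni4-H3 forms, and C3-H3 breaks; C3 joins Ni4 as part of the bound alkene. The drawing shows a beta-hydride elimination at nickel. Arrows in the drawing mark atoms through which ligands lend electrons to the metal, and neighbouring carbons with arrows are held side-on as one unit. Both energies and geometries come from OrbMol v2 (a neural network potential). In the starting complex Ni4 bears trimethylphosphine and chloride. Though it is not drawn, at the start H3 and C3 are already held by Ni4, an agostic contact. Along the chain, C6 carries a methyl ester, and C3 carries an aryl ring with methoxy groups and an amino arm running to a thiazole with a methylphenyl group.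

The forecaster saw the drawing, the kind of step, the method and a note on the starting form, and no number. The forecaster took the start as a neutral nickel alkyl that had already paid for much of the approach to the metal, with no ligand needing to leave, and pictured a short slide of H3 from C3 onto Ni4 over a small barrier. Chloride, a weak donor, was thought to keep Ni4 electron-hungry and hold the agostic contact well, which stabilised the start and kept the barrier clear of zero. The ester on C6 was taken to strengthen the metal-carbon bond, while the electron-rich aryl on C3 weakened C3-H3 and helped it donate to the metal. The forecaster judged the alkene, conjugated with aryl and ester, a good acceptor of back-donation from the nickel hydride, and reasoned that the small phosphine left room for its substituents. Trading a carbon-hydrogen bond and a metal-carbon bond for a metal hydride and a pi bond seemed slightly uphill, with conjugation offsetting part of the cost. With the end lying near the saddle in energy, the forecaster placed the saddle late, with Ni4-H3 almost formed.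

Now the calculation. OrbMol v2 was fitted to ωB97M-V/def2-TZVPD; a small network trained at that level on like steps corrected the electronic energies. The complex was taken as a singlet throughout. Counting starts at the starting form, with gas-phase electronic energy. The step comes out with a 3.5 kcal/mol barrier. One starting conformer stands behind the barrier. The guess for the barrier, 6.0 kcal/mol, lay 2.5 kcal/mol too high. The second minimum sits 1.7 kcal/mol above the first. The forecast of 3.0 kcal/mol for the end minus the start ended up 1.3 kcal/mol too high. One barrier of the step, forward or back, lies near the method's error. Zero-point energy is missing from the electronic energies, while a hydrogen moves in this step. With zero-point energy the reverse barrier lies under one kcal/mol.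

Geometry next. C3-H3 is 1.23 Å at the outset. Ni4-C3 is 2.09 Å at the outset. Ni4-H3 runs from 1.60 Å at the outset to 1.44 Å at the top and to 1.43 Å at the finish. For Ni4-H3 at the transition state the guess was 1.47 Å, 0.03 Å too long. No length is given for C3-H3 at the saddle point, where the method is less sure. C6-C3 goes from 1.48 Å at the outset to 1.40 Å at the top and to 1.37 Å at the finish. Ni4-C6 runs from 1.91 Å at the outset to 2.01 Å at the top. At the top Ni4-P2 reads 2.17 Å; it is 2.22 Å at the outset and 2.13 Å at the finish. Ni4-Cl5 stands at 2.21 Å at the top, against 2.16 Å at the outset and 2.24 Å at the finish. The angle C6-Ni4-Cl5 goes from 100° at the outset to 96° at the top and to 93° at the finish. At the end the two groups on the bound alkene stand on opposite sides of the double bond. At the start C6 stands across Ni4 from P2, at the end the former H3 from Cl5; rearranged forms were left out. The other steps of the cycle were left out.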